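How high is the barrier of the step `c1ccc2c([C@H]3C[N:7](CCc4c3c(CC2)c(O)c(c4)O)CCC[CH2:1][Br:5])c1>>c1(c2CCc3ccccc3[C@H]3C[N+:7]4(CCc(c32)cc1O)[CH2:1]CCC4)O.[Br-:5]`, and how long are N7-C1 and C1-Br5 at its transition state? The forecaster could see the structures, the two bonds that change, the level and the medium; it could see no number of the calculation.

As drawn, the step is a ring closure in which an amine drives out bromide from its own chain. N7 is a tertiary amine nitrogen, and the chain on it has four carbons, with C1 at its end carrying Br5. N7-C1 forms and C1-Br5 breaks. In the product a new five-membered ring contains a positively charged nitrogen, and bromide stands apart as an ion.

The forecaster reasoned that the gas phase would be the hard case for this step. A neutral molecule would have to separate charge, with nothing to stabilise the developing ions. The forecaster expected a strongly polar transition state that would be late. It thought that bromide as a good leaving group would help, and that the primary carbon C1 would help too. It expected the three alkyl substituents to make the amine fairly nucleophilic, though its place in a large ring system might count against it. It reasoned that the tether would bend the angle at C1 and add some cost. The short tether should hold bromide near the positive centre, and that should give electrostatic stabilisation. The forecaster inferred its barrier from comparable intermolecular reactions of amines with alkyl bromides in the gas phase. It expected C1-Br5 to stretch well past its normal length, and it expected N7-C1 to be close to a finished ammonium bond but longer.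

OrbMol v2 (a neural network potential) provided both geometries and energies. Barriers start from the starting minimum, in gas-phase free energy (low modes treated after Grimme, 298 K, 1 atm). The calculation arrives at a 21.8 kcal/mol barrier. The blind forecast of 24.0 kcal/mol for the barrier proved 2.2 kcal/mol too high. Next comes a 4.0 kcal/mol reaction energy from start to end of the path, the products staying together as an ion pair. The path was followed from one starting conformer.

Now the two bonds. GFN2-xTB gave the Wiberg bond orders. The saddle point carries an N7-C1 bond order of 0.31 in the transition structure and a C1-Br5 bond order of 0.54. By these bond orders, the transition state lies earlier than the late one that the forecaster expected. The reactant has C1-Br5 of length 1.96 Å at the path's start. The optimised saddle point shows a C1-Br5 length of 2.54 Å in the transition state. The guess of 2.55 Å for C1-Br5 lay 0.01 Å too long. The new bond appears as N7-C1 at 1.54 Å at the end of the path. The saddle point shows N7-C1 measuring 2.11 Å at the saddle point. The forecast of 2.05 Å for N7-C1 turned out 0.06 Å too short. The potential was built to copy ωB97M-V/def2-TZVPD. The uphill reaction energy belongs to the gas phase. A polar solvent stabilises the ammonium and bromide ions, and there such a ring closure runs downhill.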